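The cyclopropyl member is drawn as `C[C:1](C)=[N+:4](C1CC1)[BH3-:8]>>C[CH:1](C)[N:4](C1CC1)[BH2:8]`, and the phenyl member as `C[C:1](C)=[N+:4](c1ccccc1)[BH3-:8]>>C[CH:1](C)[N:4](c1ccccc1)[BH2:8]`.

Read from left to right, both reactions drawn here are of one class: each is a hydride shift from boron to carbon in the Lewis adduct of a borane and an imine.

The reacting core is the same in the cyclopropyl member and the phenyl member. In each reactant, B8 carries three hydrogens, one of them H8, and is bonded to N4, the imine nitrogen. N4 bears the formal positive charge and B8 the formal negative charge. N4 is joined by a double bond to C1, and C1 carries two methyl groups. The same change is drawn in both reactions: the bond H8-C1 forms, the bond B8-H8 breaks, and C1-N4 drops to a single bond.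

The one group that is changed is the third substituent on N4. The cyclopropyl member carries a three-membered carbon ring there, and the phenyl member a six-membered benzene ring. Either ring is bonded directly to N4 through one ring carbon. N4 is an atom of neither the forming bond nor the breaking bond, and it stands next to C1 and B8, the heavy atoms that gain and lose a bond to H8. Each product is a neutral aminoborane: N4 bears an isopropyl group, built from C1 and the former H8, together with the unchanged ring and B8, which keeps two hydrogens.

The barriers are given in electronic energy, in the gas phase; the zero of both barriers is the reactant at its lowest located minimum; the energies at both levels rest on the geometries optimised at B3LYP-D3(BJ)/def2-SVP; two barriers that lie 1.0 kcal/mol or less apart count as too close to call.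

At M06-2X/def2-TZVP one finds a barrier of 24.2 kcal/mol for the cyclopropyl member and of 25.2 kcal/mol for the phenyl member: 1.0 kcal/mol apart, and so too close to call.

The barriers at ωB97M-V/def2-TZVP are 23.8 kcal/mol for the cyclopropyl member and 25.8 kcal/mol for the phenyl member: the cyclopropyl member has the lower barrier, by 2.0 kcal/mol.

Going from M06-2X/def2-TZVP to ωB97M-V/def2-TZVP, the barrier of the cyclopropyl member moves by -0.4 kcal/mol, that of the phenyl member by +0.6 kcal/mol: the gap (the phenyl member's barrier less the cyclopropyl member's) goes from +1.0 kcal/mol to +2.0 kcal/mol and so moves by 1.0 kcal/mol.

Taking the counted pairs of the class together, 115 pairs of 80 reactions, the sizes of the moves have these medians: 0.5 kcal/mol for a barrier, 0.4 kcal/mol for a gap; for eight of ten gaps the move is 0.8 kcal/mol or less; of the 73 pairs whose gap is called at M06-2X/def2-TZVP, the order at ωB97M-V/def2-TZVP is the same in 70, the reverse in none and too close to call in 3; the count takes in this pair too.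

If a further pair of this class is in question, the gap at M06-2X/def2-TZVP stands for the gap at ωB97M-V/def2-TZVP, give or take 0.8 kcal/mol in eight cases of ten; a single barrier moves further, though by less than twice as much: 0.5 kcal/mol in the median against 0.4 kcal/mol; what is counted is what the change of level does to a pair's gap, not the error of either level.

With 1.0 kcal/mol, the move of this pair's gap lies beyond the allowance of 0.8 kcal/mol; the order of the two is too close to call at M06-2X/def2-TZVP and called at ωB97M-V/def2-TZVP, with the cyclopropyl member the lower.

How often such an estimate holds was counted on some computed cases of the class; for further cases it may hold less often.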